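Notes to self. In `CO[C:9]1=[C:7](O[Si](C)(C)C)[CH2:8][S:1](=O)(=O)[CH2:6]1` a methoxy group sits on C9 and a trimethylsiloxy group sits on C7, and C9 and C7 share the ring double bond. C6 is the methylene next to C9, C8 is the methylene next to C7, and S1 joins the two and carries two oxygens. The ring has five atoms. The step as drawn: `CO[C:9]1=[C:7](O[Si](C)(C)C)[CH2:8][S:1](=O)(=O)[CH2:6]1>>CO[C:9]([C:7](O[Si](C)(C)C)=[CH2:8])=[CH2:6].O=[S:1]=O`.

The step drawn here, read from left to right, is a cheletropic loss of sulfur dioxide from a 3-sulfolene to a diene.

Reading the drawing, C8-S1 and C6-S1 break, and S1 leaves with its two oxygens. C8-C7 rises to a double bond, C9-C6 rises to a double bond, and C7-C9 drops to a single bond. Both oxygen groups stay on C9 and C7.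

The forecaster reasoned that the path would pass through a single transition state with no intermediate. One stage was expected. It argued that a stretching carbon-sulfur bond would leave partial positive character on its carbon. The forecaster judged that methoxy would be the stronger donor of the two oxygen groups, since the silyl group should drain its own oxygen. It reasoned that C6 next to C9 should therefore be the better site for that charge, a mistaken inference, since the methoxy on C9 can donate by resonance to a charge on C8 but not to one on C6. C6-S1 was expected to lengthen ahead of C8-S1 in the same event. The forecaster pictured both carbon-sulfur bonds stretched at the saddle point with the diene only partly formed. A central transition state would go with that. The forecaster guessed a figure for the barrier as well.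

Housekeeping before any energy: energies are given in electronic energy at B3LYP-D3(BJ)/def2-SVP in the gas phase, unless something else is named, and a barrier is counted from the minimum at the reactant end of the path. Housekeeping for the bonds: the bond orders are of Wiberg's kind, in the IAO basis and the charges are IAO charges.

Where does the transition state lie? The transition state lies at 47% of the stretch of the path in which the bonds change. At that point, look at C8-S1 and C6-S1: at 47% of the stretch of the path in which the bonds change the electronic energy at B3LYP-D3(BJ)/def2-SVP in the gas phase is 15.7 kcal/mol above the minimum at the reactant end of the path, with C8-S1 at 2.06 Å (bond order 0.53), C6-S1 at 2.35 Å (0.34). The blind forecast that the transition state would be central holds: judged by how far the bond changes have come, the transition state is central.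

For the climb to that point, the calculation gives a barrier in electronic energy above the minimum at the reactant end of the path at B3LYP-D3(BJ)/def2-SVP in the gas phase that comes to 15.7 kcal/mol. Next to it stands a barrier in electronic energy above the minimum at the reactant end of the path at ωB97M-V/def2-TZVP//B3LYP-D3(BJ)/def2-SVP in the gas phase that comes to 30.9 kcal/mol. As for the height, the blind forecast of 32.0 kcal/mol for the barrier in electronic energy above the minimum at the reactant end of the path at B3LYP-D3(BJ)/def2-SVP in the gas phase came out 16.3 kcal/mol too high.

Do C6-S1 and C8-S1 change together or one after the other? C6-S1 reaches half of its change at 43% of the stretch of the path in which the bonds change; C8-S1 reaches half of its change at 58% of that stretch. The blind forecast that C6-S1 would change before C8-S1 along the path has the numbers leaning its way: they put C6-S1 ahead, though not by enough on every measure for a firm call.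

Then the shape of the path: the forecast that the path would run in one stage holds: the path has a single stage.

Look again at C8-S1 and C6-S1: at 97% of the stretch of the path in which the bonds change the electronic energy at B3LYP-D3(BJ)/def2-SVP in the gas phase is 2.4 kcal/mol above the minimum at the reactant end of the path, with C8-S1 at 2.58 Å (bond order 0.15), C6-S1 at 2.86 Å (0.05). Careful here: the point at 97% of that stretch is not the path's end: its energy stands 10.3 kcal/mol above the minimum at the product end of the path. The step comes with a -7.9 kcal/mol reaction energy in electronic energy between the minima at the two ends of the path at B3LYP-D3(BJ)/def2-SVP in the gas phase. This step's reaction energy is better taken from ωB97M-V/def2-TZVP, which on the same geometries gives +7.7 kcal/mol. In electronic energy the step is therefore uphill, not downhill.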